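Of the two new bonds that close this ring, which one changes first along the path? The reaction as drawn is `c1csc([C:7]#[N+:9][O-:4])c1.OC[C:2]#[CH:5]>>OC[c:2]1[o:4][n:9][c:7](-c2cccs2)[cH:5]1`. As drawn, from left to right, this step is a 1,3-dipolar cycloaddition of a nitrile oxide to an alkyne. Partner A is `[O-:4][N+:9]#[C:7]c1cccs1`, which bears O4, C7 and N9, and partner B is `[CH:5]#[C:2]CO`, which bears C2 and C5.

Start with the drawing. C7 carries the thiophene ring and is triple-bonded to N9, and N9 carries O4. On the other side, C5 is the alkyne carbon that bears hydrogen, and C2 bears the hydroxymethyl group. Two bonds form, C7-C5 and O4-C2. They join the partners into a ring of five atoms: O4, N9, C7, C5 and C2.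

How far apart do the reacting atoms stand at the transition state? The optimised structure has 2.16 Å for C7-C5 and 2.46 Å for O4-C2 at the transition state. In the finished ring, the calculation has C7-C5 at 1.44 Å at the product end of the path and O4-C2 at 1.35 Å.

Now the bonds themselves. By bond order is meant the Wiberg bond order in the IAO basis, by charge the IAO charge, at B3LYP-D3(BJ)/def2-SVP. How far has each new bond come? The bond order of O4-C2 at the transition state, 0.17, is smaller than that of C7-C5, 0.28. In terms of progress, the two forming bonds have made 19% of their change in bond order on average at the transition state, and the transition state is early. As for the sequence, along the path C7-C5 changes before O4-C2. The path has a single stage.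

Energies come next: unless something else is named, barriers are counted from the separated molecules and given in electronic energy, in the gas phase, at PBE0-D3(BJ)/def2-TZVP//B3LYP-D3(BJ)/def2-SVP. What does it cost to bend each partner into shape? The electronic distortion energy of partner B at B3LYP-D3(BJ)/def2-SVP in the gas phase, 5.4 kcal/mol, is smaller than that of partner A, 17.7 kcal/mol. Set against that cost is an electronic interaction energy of -17.0 kcal/mol between the two distorted partners at the transition state at B3LYP-D3(BJ)/def2-SVP in the gas phase.

How high is the climb from the separated molecules? The calculation gives a barrier of 8.9 kcal/mol at PBE0-D3(BJ)/def2-TZVP//B3LYP-D3(BJ)/def2-SVP in the gas phase, in electronic energy, above the separated molecules. Where does the step end? The two sides are separated by a reaction energy of -86.4 kcal/mol at PBE0-D3(BJ)/def2-TZVP//B3LYP-D3(BJ)/def2-SVP in the gas phase, in electronic energy, between the separate, relaxed molecules of the two sides.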